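The problem as it is set. Given the step `O[C:5]1(O)[CH2:9][C@H:4]1[NH2:7]>>O[C:5](O)([NH2:7])[CH:4]=[CH2:9]`, how high is the barrier, and what is the reaction energy? The convention for the answer: unless something else is named, an energy here is an electronic energy at B3LYP-D3/TZVP in the gas phase, and a barrier is counted from the reactant as the data set optimised it on its own. The RGD1 data set reports no path followed from this saddle point at a DFT level; it assigned the saddle point to this reaction with a trained classifier; the energies, at B3LYP-D3/TZVP, are the set's own, and the bond orders and charges are ours, at B3LYP-D3(BJ)/def2-SVP on the set's geometries.

I read the reactant. It is a three-membered carbon ring of C4, C5 and C9. C5 carries two hydroxyl groups. C4 carries the amino group with N7. C9 is a methylene.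

Now the product. It is an open chain. N7 sits on C5, beside the two hydroxyl groups. C4 and C9 are joined by a double bond.

I commit to the bond list. C5-N7 forms. C5-C9 breaks. C4-N7 breaks. C4-C9 rises to a double bond. The amino group has changed its carbon, and the ring is open. The reacting atoms C4, C5, C9 and N7 make a ring of four at the saddle point. No other reagent takes part.

What would one say from the structures alone? The forecaster reasoned that positive charge would build on C5 as its ring bond lengthens, and that the oxygen lone pairs would spread that charge. It thought that this should ease the ring cleavage compared with a bare three-membered ring. The forecaster pictured the amino group keeping its lone pair and approaching C5 as a migrating nucleophile. The forecaster argued that breaking two bonds at once should cost a lot, with only partial repayment expected from the new bonds. It reasoned that the gas phase would offer no help to a polarised transition state. The forecaster concluded that the barrier would be high, though somewhat under that of a plain ring cleavage. It expected C4-N7 well stretched, and it expected C5-C9 stretched a little further, since the carbon with the hydroxyl groups should tolerate losing that bond.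

Now the geometry at the saddle point. The calculation gives 2.22 Å for C5-N7 and 2.41 Å for C5-C9 and 1.81 Å for C4-N7 at the transition state. On the ring bond: the forecast of 2.05 Å for C5-C9 was 0.36 Å too short. On the bond to nitrogen: the forecast of 1.95 Å for C4-N7 was 0.14 Å too long, which counts as a hit.

How far has each bond changed? I need a definition here: the bond orders are of Wiberg's kind, in the IAO basis and the charges are IAO charges, at B3LYP-D3(BJ)/def2-SVP on the data set's geometries. For the two breaking bonds, C5-C9 stands at 87% of its change in bond order at the transition state, and C4-N7 stands at 48% of its change in bond order. For the new bond, C5-N7 stands at 17% of its change in bond order. The calculation also gives a C4-C9 bond order of 1.36. Where does the charge sit? The calculation finds C5 with a charge of 0.56 e and C9 with a charge of -0.55 e. As for the kind of transition state, this is a central transition state, with a synchronicity of 0.64 at the transition state.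

How high is the climb? The calculation gives a 63.2 kcal/mol barrier in electronic energy at B3LYP-D3/TZVP in the gas phase (above the reactant as the data set optimised it on its own). On the height: the blind forecast of 48.0 kcal/mol for the barrier in electronic energy at B3LYP-D3/TZVP in the gas phase (above the reactant as the data set optimised it on its own) was 15.2 kcal/mol too low.

What of the two sides against each other? The calculation gives a reaction energy in electronic energy at B3LYP-D3/TZVP in the gas phase (between the molecules of the two sides, each as the data set optimised it on its own) that comes to -16.0 kcal/mol. For the way back it gives a 79.1 kcal/mol reverse barrier in electronic energy at B3LYP-D3/TZVP in the gas phase (above the product as the data set optimised it on its own).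

In short: a barrier of 63.2 kcal/mol in electronic energy at B3LYP-D3/TZVP in the gas phase (above the reactant as the data set optimised it on its own); a reaction energy of -16.0 kcal/mol in electronic energy at B3LYP-D3/TZVP in the gas phase (between the molecules of the two sides, each as the data set optimised it on its own).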